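The reaction is `CC(=O)[C:7]([CH:1]=[CH2:4])=[CH2:8].FC[CH:2]=[O:9]>>CC(=O)[C:7]1=[CH:1][CH2:4][C@@H:2](CF)[O:9][CH2:8]1`. An acetyl group sits on C7, the inner carbon of the diene chain, and the methylene carbons C4 and C8 stand at the ends of that chain. A fluoromethyl group sits on C2, the aldehyde carbon that carries O9. The step drawn here, read from left to right, is a hetero-Diels-Alder reaction of a diene with a heterodienophile. Two bonds form: C4-C2 and C8-O9. C1-C7 rises to a double bond, while C4-C1 drops to a single bond, as do C7-C8 and C2-O9. The product holds a six-membered ring with O9 in it and the acetyl group still on C7.

The forecaster reasoned that the acetyl group would pull electron density out of the diene. It expected the fluoromethyl group to make C2 more electrophilic. The forecaster judged that the barrier should sit in the range it thought usual for an uncatalysed carbonyl partner. The forecaster argued that trading two pi bonds for two sigma bonds should release energy. It reasoned that the strong carbonyl pi bond should keep that release below the all-carbon case, and that conjugation of the acetyl group with the new ring double bond should aid it.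

Here the level is ωB97M-V/def2-TZVP//B3LYP-D3(BJ)/def2-SVP in the gas phase, energies are told in electronic energy and a barrier is measured from the separated molecules, save where something else is named. The transition state computed for this step is the exo one. The calculation gives a barrier that comes to 18.9 kcal/mol above the separated molecules, in electronic energy at ωB97M-V/def2-TZVP//B3LYP-D3(BJ)/def2-SVP in the gas phase. The blind forecast of 27.0 kcal/mol for the barrier in electronic energy above the separated molecules at ωB97M-V/def2-TZVP//B3LYP-D3(BJ)/def2-SVP in the gas phase proved 8.1 kcal/mol too high.

The same saddle point can be quoted in other kinds of energy. Zero-point energy enters next, giving a barrier that comes to 21.2 kcal/mol above the separated molecules, in electronic energy with zero-point energy at ωB97M-V/def2-TZVP//B3LYP-D3(BJ)/def2-SVP in the gas phase. Enthalpy brings a barrier that comes to 20.2 kcal/mol above the separated molecules, in enthalpy at ωB97M-V/def2-TZVP//B3LYP-D3(BJ)/def2-SVP in the gas phase. The step to free energy yields a barrier that comes to 34.4 kcal/mol above the separated molecules, in free energy (harmonic, 1 atm) at ωB97M-V/def2-TZVP//B3LYP-D3(BJ)/def2-SVP in the gas phase. At the geometry's own level, going from electronic energy to free energy (harmonic, 1 atm) at B3LYP-D3(BJ)/def2-SVP in the gas phase raises the barrier, counted from the separated molecules, by 15.5 kcal/mol.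

The treatment of low modes after Grimme gives each vibration an entropy between that of a harmonic oscillator and that of a free rotor, the closer to the rotor the softer the vibration, while zero-point energy and enthalpy stay harmonic. This treatment gives a barrier that comes to 34.8 kcal/mol above the separated molecules, in free energy (low modes after Grimme, 1 atm) at ωB97M-V/def2-TZVP//B3LYP-D3(BJ)/def2-SVP in the gas phase. Under the other standard state it gives a barrier that comes to 32.9 kcal/mol above the separated molecules, in free energy (low modes after Grimme, 1 M) at ωB97M-V/def2-TZVP//B3LYP-D3(BJ)/def2-SVP in the gas phase. Harmonic vibrations in that standard state give a barrier that comes to 32.5 kcal/mol above the separated molecules, in free energy (harmonic, 1 M) at ωB97M-V/def2-TZVP//B3LYP-D3(BJ)/def2-SVP in the gas phase.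

The geometries can also stay fixed while the electronic level changes. The barrier in electronic energy above the separated molecules in the gas phase, always with the saddle point and the minima on both sides as optimised at B3LYP-D3(BJ)/def2-SVP, comes to 13.1 kcal/mol at B3LYP-D3(BJ)/def2-SVP, 17.4 kcal/mol at M06-2X/6-311+G(d,p), 18.4 kcal/mol at M06-2X/def2-TZVP and 18.9 kcal/mol at ωB97M-V/def2-TZVP. Two shifts put this comparison in figures. With B3LYP-D3(BJ)/def2-SVP as the reference, M06-2X/6-311+G(d,p)//B3LYP-D3(BJ)/def2-SVP gives a barrier, counted from the separated molecules, that is 4.3 kcal/mol higher, in electronic energy in the gas phase. With B3LYP-D3(BJ)/def2-SVP as the reference, M06-2X/def2-TZVP//B3LYP-D3(BJ)/def2-SVP gives a barrier, counted from the separated molecules, that is 5.3 kcal/mol higher, in electronic energy in the gas phase.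

The step leads on to the ring. The path closes with a -27.2 kcal/mol reaction energy between the minima at the two ends of the path, in electronic energy at ωB97M-V/def2-TZVP//B3LYP-D3(BJ)/def2-SVP in the gas phase. The geometry's own level gives a -26.1 kcal/mol reaction energy between the minima at the two ends of the path, in electronic energy at B3LYP-D3(BJ)/def2-SVP in the gas phase. The step also has a -35.1 kcal/mol reaction energy between the separate, relaxed molecules of the two sides, in electronic energy at ωB97M-V/def2-TZVP//B3LYP-D3(BJ)/def2-SVP in the gas phase. The blind forecast of -24.0 kcal/mol for the reaction energy in electronic energy between the separate, relaxed molecules of the two sides at ωB97M-V/def2-TZVP//B3LYP-D3(BJ)/def2-SVP in the gas phase proved 11.1 kcal/mol too high.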